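On seeing `Clc1cccc([C:6]2=[CH:1][C@@H:2]3O[C@H:4]2[CH:8]=[CH:5]3)c1>>Clc1cccc([C:6]#[CH:1])c1.o1[cH:2][cH:5][cH:8][cH:4]1`, the forecaster pictured a bridged bicycle that would come apart into an alkyne and a furan. The step drawn here, read from left to right, is a retro-Diels-Alder loss of an alkyne from a 7-oxanorbornadiene to a furan.

What does the drawing hold? The reactant `Clc1cccc([C:6]2=[CH:1][C@H:2]3[CH:5]=[CH:8][C@@H:4]2O3)c1` is a bicycle whose oxygen bridge links C2 and C4, two ring carbons that each carry one hydrogen. C2 is bonded to C1 and to C5, and C4 is bonded to C6 and to C8. C1 and C6 share one double bond, and C5 and C8 share the other. C6 carries the chlorophenyl ring, while C1 carries only a hydrogen. The bonds that break are C2-C1 and C4-C6. Once they are gone, C1 and C6 leave as the alkyne `C#Cc1cccc(Cl)c1`, and the oxygen with C2, C5, C8 and C4 remains as the furan `c1ccoc1`.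

Which of the two bonds should stretch further? The forecaster reasoned that the aryl ring on C6 should spread out whatever develops at that carbon. It expected no such help at C1, a bare methine. It concluded that C4-C6 should be the longer of the two at the transition state.

What should the transition state look like? The forecaster judged the step to be uphill, since a furan and an alkyne should gain little in either direction. It expected a central transition state, with both breaking bonds stretched beyond a single bond and short of separation.

How high should the climb be? The forecaster reasoned that the furan formed on the way out should ease it. It argued that a ring of this kind should part more readily than an all-carbon counterpart.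

How far do the two bonds stretch in the calculation? The optimised reactant has a C2-C1 distance of 1.54 Å at the reactant end of the path and a C4-C6 distance of 1.56 Å. Then comes a C2-C1 distance of 1.94 Å at the transition state. The forecast of 2.15 Å for C2-C1 is 0.21 Å longer than the calculated value. The partner bond on the aryl side comes out with a C4-C6 distance of 2.38 Å. The forecast of 2.30 Å for C4-C6 is 0.08 Å shorter than the calculated value and counts as a hit.

How far has each bond come on its way to the products? The charges are IAO charges and the bond orders are of Wiberg's kind, in the IAO basis, at B3LYP-D3(BJ)/def2-SVP. The breaking bonds stand as C2-C1 with a bond order of 0.51 at the transition state and C4-C6 with a bond order of 0.28. The carbons that leave as the alkyne are linked by C6-C1 with a bond order of 2.34. The ring that stays holds C2-C5 with a bond order of 1.25, C8-C4 with a bond order of 1.35 and C5-C8 with a bond order of 1.54. C2-C1 has covered 47% of the way to its product bond order, and C4-C6 has covered 70% of the way to its product bond order. The two breaking bonds have made 59% of their change in bond order on average. The blind forecast that the transition state would be central holds: the saddle point is central.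

What is the course of the step from end to end? The path runs in one stage, and along the path C4-C6 changes before C2-C1.

What does the step cost overall? Unless something else is named, an energy here is an electronic energy at ωB97M-V/def2-TZVP on geometries from B3LYP-D3(BJ)/def2-SVP in the gas phase, and a barrier is counted from the minimum at the reactant end of the path. The step carries a reaction energy in electronic energy between the minima at the two ends of the path at ωB97M-V/def2-TZVP//B3LYP-D3(BJ)/def2-SVP in the gas phase that comes to 9.7 kcal/mol.

Does a surrounding medium shift the climb? Going from the gas phase to the SMD (solvation model based on density) continuum model of toluene at B3LYP-D3(BJ)/def2-SVP, in electronic energy, moves the barrier, counted from the reactant at its lowest located minimum, by 0.9 kcal/mol, which counts as about the same. Going from the gas phase to the SMD (solvation model based on density) continuum model of acetonitrile at B3LYP-D3(BJ)/def2-SVP, in electronic energy, raises the barrier, counted from the reactant at its lowest located minimum, by 1.3 kcal/mol.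

With the medium settled, the height itself remains. The barrier in electronic energy above the minimum at the reactant end of the path in the gas phase, always with the saddle point and the minima on both sides as optimised at B3LYP-D3(BJ)/def2-SVP, comes to 35.2 kcal/mol at B3LYP-D3(BJ)/def2-SVP, 35.9 kcal/mol at B3LYP/6-31G(d), 38.0 kcal/mol at M06-2X/6-311+G(d,p), 40.5 kcal/mol at PBE0-D3(BJ)/def2-SVP and 41.7 kcal/mol at ωB97M-V/def2-TZVP. The blind forecast of 31.0 kcal/mol for the barrier in electronic energy above the minimum at the reactant end of the path at ωB97M-V/def2-TZVP//B3LYP-D3(BJ)/def2-SVP in the gas phase lies 10.7 kcal/mol under the calculated value.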